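What did the forecaster have to go on? Only the drawn structures, the list of bonds that change, and the method to be used. It saw no energy, no length and no bond order from the calculation. The reaction as drawn is `[H]/N=[C:1](/[NH:3]N)[CH2:7]C>>C[CH3:7].N=[C:1]=[N:3]N`.

What do the structures say must happen? In the reactant `[H]/N=[C:1](\[CH2:7]C)[NH:3]N` the carbon C1 carries an imino nitrogen, the ethyl group through C7, and the nitrogen N3. N3 in turn bears H3 and a terminal amino group. The products are ethane, `C[CH3:7]`, and the fragment `N=[C:1]=[N:3]N`. To get there, C7-C1 breaks, N3-H3 breaks, and C7-H3 forms. N3-C1 gains double-bond character. The reacting atoms C1, N3, H3 and C7 make a ring of four atoms at the transition state.

How high did the climb look from the structures alone? The forecaster reasoned that a hydrogen crossing so small a ring would bridge a nitrogen and a carbon whose orbitals are poorly aligned for a smooth transfer. It expected an alkane extrusion of this kind to be very costly in energy. The forecaster thought that the methyl tail of the ethyl group would give C7 only slight support. It reasoned that the amino group on N3 and the imino nitrogen on C1 would spread some charge, and that this should take the barrier down a little.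

Where on the path did the saddle point seem to lie? The forecaster judged the driving force toward an alkane and a cumulated pair of double bonds to be only moderate. It therefore expected a transition state near the middle of the path. The carbon-carbon bond should be stretched a good deal there, and the bond from nitrogen to hydrogen should be clearly elongated.

What geometry does the optimised saddle point have? For the carbon-carbon bond, the starting value is C7-C1 measuring 1.52 Å at the reactant end of the path. The calculation then finds C7-C1 measuring 2.02 Å at the transition state. On this distance, the forecast of 2.15 Å for C7-C1 was 0.13 Å too long, which counts as a hit.

And the bond that holds the migrating hydrogen? The reactant minimum has N3-H3 measuring 1.01 Å at the reactant end of the path. At the saddle point the hydrogen sits between its two partners, with N3-H3 measuring 1.34 Å at the transition state and C7-H3 measuring 1.37 Å. The forecast of 1.40 Å for N3-H3 was 0.06 Å too long, which counts as a hit.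

Which motion carries the system over the top? The saddle point has a single imaginary frequency of 1770i cm-1. In that mode, of the stretching of the three forming and breaking bonds in the imaginary mode, C7-H3 makes up 62%, and of the stretching of the three forming and breaking bonds in the imaginary mode, C7-C1 makes up 1%.

How far have the bonds come? A convention is needed here: the bond orders are of Wiberg's kind, in the IAO basis and the charges are IAO charges, at B3LYP-D3(BJ)/def2-SVP. By that measure, N3-H3 has made 59% of its change in bond order at the transition state, and C7-C1 has made 58% of its change in bond order. For the new bond to hydrogen, C7-H3 has made 39% of its change in bond order. The remaining ring bond shows a bond order of 1.48 for N3-C1. Over the whole set, the three forming and breaking bonds have made 52% of their change in bond order on average. As to the place of the saddle point on the path, the blind forecast that the transition state would be central holds: the transition state is central.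

Does charge move onto the departing carbon? The reactant has -0.26 e on C7 at the reactant end of the path, and the saddle point has -0.42 e on C7 at the transition state.

How high is the barrier, finally? For the energies, the level is ωB97M-V/def2-TZVP//B3LYP-D3(BJ)/def2-SVP in the gas phase and the energies are given in electronic energy, unless something else is named; a barrier is counted from the minimum at the reactant end of the path. The two ends of the path are separated by a reaction energy of 29.3 kcal/mol in electronic energy between the minima at the two ends of the path at ωB97M-V/def2-TZVP//B3LYP-D3(BJ)/def2-SVP in the gas phase. At this level the reaction is uphill, so the forecaster's guess of a moderate driving force does not hold. The computed climb is a 99.1 kcal/mol barrier in electronic energy above the minimum at the reactant end of the path at ωB97M-V/def2-TZVP//B3LYP-D3(BJ)/def2-SVP in the gas phase. Set against that value, the blind forecast of 72.0 kcal/mol for the barrier in electronic energy above the minimum at the reactant end of the path at ωB97M-V/def2-TZVP//B3LYP-D3(BJ)/def2-SVP in the gas phase was 27.1 kcal/mol too low.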